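Question: how does the methoxy group of `[H]/N=[C:7](\[N:1]=[C:3](\C)CC)[O:8]C` travel from C7 to C3 to give `CCC(C)(N=C=N)OC`, where on the path does the saddle point lie, and how high is it?

Begin with the drawn structures. C7 carries three neighbours: the imine nitrogen that bears a hydrogen, the bridging nitrogen N1, and the methoxy oxygen O8. N1 is drawn with a single bond to C7 and a double bond to C3. C3 carries a methyl and an ethyl group. In the product O8 sits on C3, which now has four single bonds, and N1 is drawn with a double bond to C7. Written with labels, the step is `[H]/N=[C:7](\[N:1]=[C:3](\C)CC)[O:8]C>>CC[C:3](C)([N:1]=[C:7]=N)[O:8]C`. The bond C3-O8 forms and the bond C7-O8 breaks. C3-N1 drops to a single bond, and C7-N1 rises to a double bond. The reacting atoms C7, N1, C3 and O8 make up a ring of four atoms at the transition state.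

From these structures alone a forecaster expected a demanding climb. The forecaster reasoned that a four-centre shift makes the oxygen share its lone pair poorly between two carbons that lie apart. It reasoned that the gain from the cumulated product would roughly offset the loss of conjugation at C3, so the barrier should come from the ring and from charge separation. On the sequence, the forecaster argued that the two nitrogens on C7 could take up the deficiency left by a departing oxygen, whereas C3 should become receptive only once it pyramidalises. The oxygen was therefore expected to loosen from C7 ahead of its attachment to C3. The forecaster pictured a saddle point about midway, and it expected the two changes to overlap in a single continuous stage.

Now the path itself, from the reactant end. Two conventions come before any value: the level is B3LYP-D3(BJ)/def2-SVP in the gas phase and the energies are given in electronic energy, unless something else is named; a barrier is counted from the minimum at the reactant end of the path; and by bond order is meant the Wiberg bond order in the IAO basis, by charge the IAO charge.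

The place to look is the top of the profile, where O8 stands between its two carbons: at 62% of the stretch of the path in which the bonds change the electronic energy at B3LYP-D3(BJ)/def2-SVP in the gas phase is 49.4 kcal/mol above the minimum at the reactant end of the path, with C3-O8 at 1.73 Å (bond order 0.55), C7-O8 at 1.57 Å (0.67). This is the saddle point, as the transition state lies at 62% of the stretch of the path in which the bonds change. Concerning its position, the blind forecast that the transition state would be central holds: judged by how far the bond changes have come, the transition state is central.

How high is that point? The geometry level yields a barrier in electronic energy above the minimum at the reactant end of the path at B3LYP-D3(BJ)/def2-SVP in the gas phase that comes to 49.4 kcal/mol. A single-point energy on the same geometries leads to a barrier in electronic energy above the minimum at the reactant end of the path at ωB97M-V/def2-TZVP//B3LYP-D3(BJ)/def2-SVP in the gas phase that comes to 48.4 kcal/mol. The blind forecast of 35.0 kcal/mol for the barrier in electronic energy above the minimum at the reactant end of the path at B3LYP-D3(BJ)/def2-SVP in the gas phase was 14.4 kcal/mol too low.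

Do the two bonds to oxygen change one after the other? For the new bond, C3-O8 is half changed at 58% of the stretch of the path in which the bonds change, and for the old one, C7-O8 is half changed at 71% of that stretch. The sequence: the blind forecast that C7-O8 would change before C3-O8 along the path has the numbers leaning against it: they put C3-O8 ahead, though not by enough on every measure for a firm call.

What remains is the far end of the stretch, where the thing to inspect is the contact of O8 with each carbon: at 100% of the stretch of the path in which the bonds change the electronic energy at B3LYP-D3(BJ)/def2-SVP in the gas phase is 29.9 kcal/mol above the minimum at the reactant end of the path, with C3-O8 at 1.46 Å (bond order 0.89), C7-O8 at 2.14 Å (0.06). As to the form of the profile, the blind forecast that the path would run in one stage holds: the path runs in one stage.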